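As drawn, `Fc1ccccc1[C:7]#[N+:9][O-:1]` carries an ortho-fluorophenyl ring on C7, and the fluorine sits on the ring carbon next to the point of attachment. C7 is joined to N9, which bears the formal positive charge, and N9 is joined to O1, which bears the formal negative charge. In `C[C:2]#[CH:4]` the two alkyne carbons are unlike: C2 bears a methyl group and C4 bears a hydrogen. The two ends of the first molecule can meet the two ends of the second in two ways. Each way forms two new bonds and closes a ring of five atoms from C7, N9, O1, C2 and C4.

The substituted carbon at oxygen path is drawn as `Fc1ccccc1[C:7]#[N+:9][O-:1].C[C:2]#[CH:4]>>C[c:2]1[o:1][n:9][c:7](-c2ccccc2F)[cH:4]1`. Here C7-C4 forms and O1-C2 forms, and the product `C[c:2]1[cH:4][c:7](-c2ccccc2F)[n:9][o:1]1` has the methyl-bearing C2 bonded to O1 and the hydrogen-bearing C4 bonded to the fluorophenyl-bearing C7. The substituted carbon at carbon path is drawn as `Fc1ccccc1[C:7]#[N+:9][O-:1].C[C:2]#[CH:4]>>C[c:2]1[c:7](-c2ccccc2F)[n:9][o:1][cH:4]1`. Here C7-C2 forms and O1-C4 forms, and in `C[c:2]1[cH:4][o:1][n:9][c:7]1-c1ccccc1F` the methyl and fluorophenyl groups stand on the neighbouring ring atoms C2 and C7. In both products N9 keeps its bonds to C7 and O1, and the two alkyne carbons stay bonded to each other. The same atoms react on both paths, and the fork lies in the pairing alone.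

The forecaster reasoned that C4 would carry the electron density that a carbon electrophile attacks. It reasoned that C2 would tolerate cationic character better. The forecaster thought that joining C7 to C4 would keep the fluorophenyl ring away from the methyl group. It reasoned that the small oxygen would then close onto C2 and that the methyl group would support the charge build-up there. The forecaster judged that the rival path would set C7 directly against the methyl-bearing C2 and that O1 would have to bond to the less suitable C4. The forecaster expected that the substituted carbon at oxygen path would have the lower barrier. It reasoned that a methyl group would give a modest electronic bias, and it guessed a value for the gap on that ground.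

Unless something else is named, barriers are counted from the separated molecules and given in electronic energy, in the gas phase, at ωB97M-V/def2-TZVP//B3LYP-D3(BJ)/def2-SVP. The blind forecast that the substituted carbon at oxygen path would have the lower barrier holds: the barrier in electronic energy above the separated molecules at ωB97M-V/def2-TZVP//B3LYP-D3(BJ)/def2-SVP in the gas phase on the substituted carbon at carbon path, 16.6 kcal/mol, is higher than that on the substituted carbon at oxygen path, 14.8 kcal/mol. For the size of the separation, the blind forecast of 2.0 kcal/mol for the gap by which the substituted carbon at oxygen path would lie below the other, both barriers taken in electronic energy above the separated molecules at ωB97M-V/def2-TZVP//B3LYP-D3(BJ)/def2-SVP in the gas phase, came out 0.2 kcal/mol too large, which counts as a hit.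

What do the two saddle points look like? Charges are IAO charges and bond orders are Wiberg bond orders in the IAO basis, at B3LYP-D3(BJ)/def2-SVP. The transition state is early in both paths. One saddle point shows 2.20 Å for C7-C4 and 2.40 Å for O1-C2 at the transition state of the substituted carbon at oxygen path. The other shows 2.24 Å for C7-C2 and 2.27 Å for O1-C4 at the transition state of the substituted carbon at carbon path, and at the transition state of the substituted carbon at carbon path, C7-C2 and O1-C4 are about equally far along.

With both structures in view, the energies can be set against each other. The substituted carbon at oxygen path is favoured over the substituted carbon at carbon path, of the paths computed, and the barrier in electronic energy above the separated molecules at ωB97M-V/def2-TZVP//B3LYP-D3(BJ)/def2-SVP in the gas phase of the substituted carbon at oxygen path lies 1.8 kcal/mol below that of the substituted carbon at carbon path.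

How do the two transition states compare in charge? The two paths are about the same in the charge on C7 and the charge on O1, all at the transition state. The alkyne carbons remain to be compared. One saddle point carries a charge of -0.26 e on C4 at the transition state of the substituted carbon at oxygen path and a charge of 0.03 e on C2, and the other carries a charge of -0.19 e on C4 at the transition state of the substituted carbon at carbon path and a charge of -0.05 e on C2.

The two ring products can be compared as well: the reaction energy in electronic energy between the separate, relaxed molecules of the two sides at ωB97M-V/def2-TZVP//B3LYP-D3(BJ)/def2-SVP in the gas phase on the substituted carbon at carbon path, -82.1 kcal/mol, is higher than that on the substituted carbon at oxygen path, -86.1 kcal/mol. Two further barriers complete the account. The barrier in electronic energy above the separated molecules at B3LYP-D3(BJ)/def2-SVP in the gas phase on the substituted carbon at oxygen path, 10.9 kcal/mol, is lower than that on the substituted carbon at carbon path, 12.4 kcal/mol.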